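Note to self, bookkeeping first. In `C[Si](C)(C)c1ccc[n:2]c1.[CH2:3]1[O:5][O:9]1>>C[Si](C)(C)c1ccc[n+:2]([O-:5])c1.[CH2:3]=[O:9]`, N2-O5 has to form, and O5-O9 and O5-C3 have to break. As drawn, C3, O5 and O9 make up the three-membered ring of the dioxirane, and that ring is gone on the right-hand side. O5 ends up bonded to the pyridine nitrogen, where N2 carries a formal positive charge and O5 a formal negative one. O9-C3 rises to a double bond. That leaves `C=O` as the other product. The trimethylsilyl group stays on its ring carbon throughout. As drawn, from left to right, this step is an oxidation of a pyridine at nitrogen to its N-oxide by a dioxirane.

What I need to keep straight is where the structures come from. The saddle point and the minima on both sides were optimised at B3LYP-D3(BJ)/def2-SVP, and B3LYP/def2-SVP and ωB97M-V/def2-TZVP are single points on those structures. Open questions: How high is the barrier of this step at each of the three levels? What does the dispersion term do to it? How large is the shift when functional and basis set both change?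

Unless something else is named, barriers are counted from the separated molecules and given in electronic energy, in the gas phase, at B3LYP-D3(BJ)/def2-SVP. Shifts come before barriers, and the pair of levels that shares a basis set comes first. At B3LYP-D3(BJ)/def2-SVP, in electronic energy, the D3(BJ) dispersion term lowers the barrier, counted from the separated molecules, by 3.2 kcal/mol. The other pair differs in functional and in basis set. In electronic energy in the gas phase, the change from B3LYP-D3(BJ)/def2-SVP to ωB97M-V/def2-TZVP//B3LYP-D3(BJ)/def2-SVP raises the barrier, counted from the separated molecules, by 10.7 kcal/mol.

Now the barriers themselves, with the geometry's own level leading and the others in the order just used. Keeping the structures of the saddle point and of the minima on both sides as B3LYP-D3(BJ)/def2-SVP gave them, the barrier in electronic energy above the separated molecules in the gas phase is 8.6 kcal/mol at B3LYP-D3(BJ)/def2-SVP, 11.8 kcal/mol at B3LYP/def2-SVP and 19.3 kcal/mol at ωB97M-V/def2-TZVP.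

Last item for these notes: the energy of the whole step, product side against reactant side, in that same order. Starting from the geometry's own level, the calculation arrives at a reaction energy that comes to -35.3 kcal/mol in electronic energy between the separate, relaxed molecules of the two sides at B3LYP-D3(BJ)/def2-SVP in the gas phase. Next comes a reaction energy that comes to -34.5 kcal/mol in electronic energy between the separate, relaxed molecules of the two sides at B3LYP/def2-SVP//B3LYP-D3(BJ)/def2-SVP in the gas phase. The third entry is a reaction energy that comes to -28.3 kcal/mol in electronic energy between the separate, relaxed molecules of the two sides at ωB97M-V/def2-TZVP//B3LYP-D3(BJ)/def2-SVP in the gas phase.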